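Start with the bonds, everyone: in `[CH:6]#[N+:8][NH-:7].C1CC[C:4](C2CC2)=[CH:3]C1>>C1CC[C@:4]2(C3CC3)[NH:7][N:8]=[CH:6][C@@H:3]2C1` you have to make two new ones, C6-C3 and N7-C4. The step drawn here, read from left to right, is a 1,3-dipolar cycloaddition of a nitrile imine to an alkene.

Now read the partners atom by atom. In `[CH:6]#[N+:8][NH-:7]`, C6 carries one hydrogen and is drawn with a triple bond to N8. N8 holds the formal plus charge, and N7, which also carries a hydrogen, holds the formal minus charge. In `C1CC[C:4](C2CC2)=[CH:3]C1`, C3 and C4 share a double bond inside a six-membered ring. C3 carries a hydrogen, and C4 carries a cyclopropyl group.

Now look at the right-hand side, `C1CC[C@:4]2(C3CC3)[NH:7][N:8]=[CH:6][C@@H:3]2C1`. C3-C4 drops to a single bond. C6-N8 is drawn as a double bond there, and both formal charges are gone. Follow the atoms round from C3 through C6, N8, N7 and C4 and you have walked a new ring of five atoms, which shares C3-C4 with the six-membered ring. C4 now has four neighbours, none of them hydrogen: C3, N7, the cyclopropyl group and a ring carbon. N7, C6 and C3 each keep their hydrogen.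

Two conventions now. When I talk about a bond's progress, by bond order is meant the Wiberg bond order in the IAO basis. For the energies, the setting, unless another is named: electronic energy, B3LYP-D3(BJ)/def2-SVP, the gas phase, with a barrier measured from the complex of the two partners.

Where does the transition state lie? The transition state lies at 28% of the stretch of the path in which the bonds change. Judged by how far the bond changes have come at the transition state, 25% on average (under 40% early, over 60% late), the transition state is early; the per cent of the stretch says where it lies on the way, which is another measure. The path has a single stage.

How high is the climb to it? It comes out as a 13.3 kcal/mol barrier at B3LYP-D3(BJ)/def2-SVP in the gas phase, in electronic energy, above the complex of the two partners. Beside that stands a 15.5 kcal/mol barrier at ωB97M-V/def2-TZVP//B3LYP-D3(BJ)/def2-SVP in the gas phase, in electronic energy, above the complex of the two partners.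

Now take the atoms C6 and C3, then N7 and C4, beyond the transition state. The point at 48% of the stretch of the path in which the bonds change has an electronic energy at B3LYP-D3(BJ)/def2-SVP in the gas phase of 7.0 kcal/mol above the complex of the two partners, with 1.90 Å for C6-C3 (bond order 0.65), 2.36 Å for N7-C4 (0.38).

Do the two new bonds change together, or one after the other? Along the path N7-C4 lags behind C6-C3. C6-C3 reaches half of its change at 39% of the stretch of the path in which the bonds change, and N7-C4 reaches half of its change at 57% of that stretch.

Stay with the same two pairs of atoms, C6 with C3 and N7 with C4, for your next look. The point at 98% of the stretch of the path in which the bonds change has an electronic energy at B3LYP-D3(BJ)/def2-SVP in the gas phase of 37.1 kcal/mol below the complex of the two partners, with 1.54 Å for C6-C3 (bond order 0.98), 1.72 Å for N7-C4 (0.85).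

At 98% of that stretch the path is not yet at its end: the energy there lies 11.7 kcal/mol above the minimum at the product end of the path. The calculation gives a reaction energy of -48.8 kcal/mol at B3LYP-D3(BJ)/def2-SVP in the gas phase, in electronic energy, between the minima at the two ends of the path.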